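`Cl[C:6]1=[CH:1]C[CH:8]=[CH:2]1.O=C[C:4](Cl)=[CH2:5]`

What does one exchange on C6, methyl for chloro, do to the barrier of this cycloaddition?

Start with the structures. Each member takes the same partner, `C=C(Cl)C=O`, and a diene in a five-membered ring: `ClC1=CCC=C1` in the chloro member, `CC1=CCC=C1` in the methyl member. For the chloro member, the labelled reaction is `Cl[C:6]1=[CH:1]C[CH:8]=[CH:2]1.O=C[C:4](Cl)=[CH2:5]>>O=C[C@@:4]1(Cl)[C@H:1]2C[C@H:8]([CH:2]=[C:6]2Cl)[CH2:5]1`. Two bonds form, C1-C4 and C8-C5. C4 carries chlorine and the formyl group, and C5 is the methylene end. C6 takes no new bond to the partner, yet it stands in the diene: C1-C6 drops to a single bond and C6-C2 rises to a double bond, while C2-C8 and the partner's C4-C5 drop to single bonds. The varied group therefore sits on an atom whose bond orders change, directly beside C1, one end of the diene. C8 lies two bonds from C6, through C2.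

Three things have to be known: the height of each barrier, the state of each new bond at the transition state, and where the step ends. For all that follows, barriers are counted from the separated molecules; unless something else is named they are given in electronic energy, in the gas phase, at ωB97M-V/def2-TZVP//B3LYP-D3(BJ)/def2-SVP. In the calculation, going from the methyl member to the chloro member raises the barrier in electronic energy above the separated molecules at ωB97M-V/def2-TZVP//B3LYP-D3(BJ)/def2-SVP in the gas phase by 1.4 kcal/mol, from 10.3 kcal/mol to 11.7 kcal/mol.

Now the transition states. In both members the reacting atoms form a ring of six atoms, the approach is exo, and the formyl group is s-cis to the C4-C5 double bond. C1 stands beside the varied group, and the bond to ask about is C1-C4, with C8-C5 as its counterpart. How long is each? In the optimised structures, C1-C4 at the transition state of the chloro member, 2.70 Å, is longer than C8-C5, 1.98 Å, and C1-C4 at the transition state of the methyl member, 2.73 Å, is longer than C8-C5, 1.97 Å.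

A distance alone leaves open how far a bond has come, and that needs a second measure: bond orders are Wiberg bond orders in the IAO basis, at B3LYP-D3(BJ)/def2-SVP. Which new bond has come further in each member? The calculation finds that C8-C5 is further along than C1-C4 at the transition state of the chloro member, and at the transition state of the methyl member, C8-C5 is further along than C1-C4.

Where does the saddle point lie on the path? Here, the transition state is early in both members. Set side by side, the two members are about the same in the C1-C4 distance, the C8-C5 distance, the mean share of their change in bond order that the two forming bonds have made and the synchronicity, all at the transition state.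

Where does the step end? For the products, the reaction energy in electronic energy between the separate, relaxed molecules of the two sides at ωB97M-V/def2-TZVP//B3LYP-D3(BJ)/def2-SVP in the gas phase for the methyl member, -32.7 kcal/mol, is lower than that for the chloro member, -31.4 kcal/mol.

One check remains, on the method behind the geometries. Computed with that method alone, the barrier in electronic energy above the separated molecules at B3LYP-D3(BJ)/def2-SVP in the gas phase for the chloro member, 4.1 kcal/mol, is higher than that for the methyl member, 2.6 kcal/mol.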